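As drawn, the two partners are `C[C:2](=[O:3])O` and `C[CH:7](N)N`. In the acid, C2 carries a methyl group and a hydroxyl group and is doubly bonded to O3. In the other partner, C7 carries a methyl group, two amino groups and the hydrogen H7. The labelled reaction is `C[C:2](O)=[O:3].C[CH:7](N)N>>C[C:2](O)([OH:3])[C:7](C)(N)N`. Two bonds form, C7-C2 and H7-O3, and one bond, C7-H7, breaks. In the drawn structures C2-O3 drops to a single bond. The product `C[C:7](N)(N)[C:2](C)(O)[OH:3]` has two hydroxyl groups on C2, next to the carbon that keeps both amino groups. The reacting atoms C7, H7, O3 and C2 form a ring of four atoms at the transition state.

What would one expect from these structures alone? The forecaster reasoned that the lone pairs of the two amino groups would push C7 toward the carbonyl carbon, so that C7-C2 should change before C7-H7. The forecaster thought that the same lone pairs would oppose negative charge growing on C7, so that H7 should move reluctantly. The forecaster argued that the hydroxyl group on C2 would make the carbonyl group a weak partner for attack. A tight ring with nothing to relieve it was expected to cost a very high barrier. The transition state was expected to be late. The forecaster pictured the path through its single saddle point as running in two stages, with the carbon-carbon bond expected to come in one stage and the hydrogen transfer in the other.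

The path can now be followed from the reactant end. Two conventions apply throughout. On energies, barriers are counted from the complex of the two partners; unless something else is named they are given in electronic energy, in the gas phase, at B3LYP-D3(BJ)/def2-SVP. On the bonding measures, by bond order is meant the Wiberg bond order in the IAO basis, by charge the IAO charge.

At a point on the reactant side, the things to look at are the distance between the two carbon atoms and where H7 stands between C7 and O3: 24% into the stretch of the path in which the bonds change, the electronic energy at B3LYP-D3(BJ)/def2-SVP in the gas phase stands at 38.8 kcal/mol above the complex of the two partners; C7-C2 is 2.35 Å long (bond order 0.05), H7-O3 is 1.77 Å long (0.00), C7-H7 is 1.07 Å long (0.73).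

The next question is where the top of the path lies. According to the calculation, the transition state lies at 60% of the stretch of the path in which the bonds change. The height found there is a barrier of 81.7 kcal/mol in electronic energy above the complex of the two partners at B3LYP-D3(BJ)/def2-SVP in the gas phase. On the same geometries, the second method gives a barrier of 83.0 kcal/mol in electronic energy above the complex of the two partners at ωB97M-V/def2-TZVP//B3LYP-D3(BJ)/def2-SVP in the gas phase. Concerning the height, the blind forecast of 48.0 kcal/mol for the barrier in electronic energy above the complex of the two partners at B3LYP-D3(BJ)/def2-SVP in the gas phase came out 33.7 kcal/mol too low.

How far have the bond changes come at the saddle point? The blind forecast that the transition state would be late does not hold: judged by how far the bond changes have come, the transition state is central. For the hydrogen and its two neighbours in the ring, at the transition state, H7-O3 is less advanced than C7-H7.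

Near the product end, the place of H7 and the length of the new carbon-carbon contact are again what to inspect: 97% into the stretch of the path in which the bonds change, the electronic energy at B3LYP-D3(BJ)/def2-SVP in the gas phase stands at 32.6 kcal/mol above the complex of the two partners; C7-C2 is 1.96 Å long (bond order 0.76), H7-O3 is 0.95 Å long (0.85), C7-H7 is 2.24 Å long (0.00).

Two questions about the course of the path remain. On the sequence of the two bonds at C7, the blind forecast that C7-C2 would change before C7-H7 along the path has the bond orders leaning against it: they put C7-H7 ahead, though that bond has not yet lengthened at the point on the reactant side, and it does not lead by enough on every measure for a firm call. As to the number of stages, the forecast that the path would run in two stages does not hold: the path has a single stage.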